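Start with the bonds that have to be made and broken: in `C[CH:2](C)[C:9]1([S@:8](C)=[O:3])CCCC1>>C[C:2](C)=[C:9]1CCCC1.C[S:8][OH:3]`, H2-O3 forms, H2-C2 breaks and C9-S8 breaks. Where do you find these atoms? C2 carries two methyl groups and H2, and it is bonded to C9. C9 belongs to a five-membered carbon ring and also holds S8. S8 carries a methyl group and a double bond to O3. Now read the right-hand side: C2-C9 rises to a double bond, S8-O3 drops to a single bond, the ring stays intact, and O3 carries the former H2 while remaining bonded to S8, which keeps its methyl group. The step drawn here, read from left to right, is a sulfoxide syn elimination.

What does this step cost? Before you answer, you need to know where the geometries come from. The saddle point and the minima on both sides were optimised at B3LYP-D3(BJ)/def2-SVP, and each other level you meet here is a single point on those geometries. What follows is electronic energy at B3LYP-D3(BJ)/def2-SVP in the gas phase, with each barrier counted from the reactant at its lowest located minimum, wherever nothing else is named. Two questions are open. What does each of the other levels do to the barrier, and how high does the barrier stand at each one?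

Take the dispersion term out and you stand at B3LYP/def2-SVP. What is that term worth in this case? At B3LYP-D3(BJ)/def2-SVP, in electronic energy, the D3(BJ) dispersion term raises the barrier, counted from the reactant at its lowest located minimum, by 1.4 kcal/mol. Now change both the functional and the basis set, and go to M06-2X/def2-TZVP. What does that change do? In electronic energy in the gas phase, the change from B3LYP-D3(BJ)/def2-SVP to M06-2X/def2-TZVP//B3LYP-D3(BJ)/def2-SVP raises the barrier, counted from the reactant at its lowest located minimum, by 12.0 kcal/mol. And what about ωB97X-D/def2-TZVP? In electronic energy in the gas phase, the change from B3LYP-D3(BJ)/def2-SVP to ωB97X-D/def2-TZVP//B3LYP-D3(BJ)/def2-SVP raises the barrier, counted from the reactant at its lowest located minimum, by 12.1 kcal/mol.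

With the shifts in hand, you can turn to the barriers themselves, level by level. On the geometries optimised at B3LYP-D3(BJ)/def2-SVP, the saddle point's and those of the minima on both sides, the barrier in electronic energy above the reactant at its lowest located minimum in the gas phase comes to 22.8 kcal/mol at B3LYP-D3(BJ)/def2-SVP, 21.4 kcal/mol at B3LYP/def2-SVP, 34.8 kcal/mol at M06-2X/def2-TZVP and 34.9 kcal/mol at ωB97X-D/def2-TZVP.

Now the reaction energies, in the same order of levels. You begin with a 9.6 kcal/mol reaction energy at B3LYP-D3(BJ)/def2-SVP in the gas phase, in electronic energy, between the separate, relaxed molecules of the two sides. Next stands a -1.9 kcal/mol reaction energy at B3LYP/def2-SVP//B3LYP-D3(BJ)/def2-SVP in the gas phase, in electronic energy, between the separate, relaxed molecules of the two sides. The third level gives a 13.4 kcal/mol reaction energy at M06-2X/def2-TZVP//B3LYP-D3(BJ)/def2-SVP in the gas phase, in electronic energy, between the separate, relaxed molecules of the two sides. The calculation closes with a 15.2 kcal/mol reaction energy at ωB97X-D/def2-TZVP//B3LYP-D3(BJ)/def2-SVP in the gas phase, in electronic energy, between the separate, relaxed molecules of the two sides.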